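Bonds to make and break in this step: `n1cc(N(C[CH:3]=[CH2:7])C(=O)N2[C@@H](c3ccc(F)cc3)c3cccnc3CC2)[c:6]nc1Oc1ccc(F)cc1>>n1[c:6]2[C@H:3](CN(C(=O)N3[C@@H](c4ccc(F)cc4)c4c(CC3)nccc4)c2cnc1Oc1ccc(F)cc1)[CH2:7]`. C3-C6 has to form, and no drawn bond has to break. C7-C3 becomes a single bond. The reaction is a five-membered ring closure by an aryl radical on an allyl group.

Now the neighbours. C6 is the pyrimidine carbon with the open valence in the reactant. It carries no hydrogen, and it sits between a ring nitrogen and the ring carbon that bears the urea nitrogen. C3 is the inner alkene carbon of the allyl group, joined to the methylene on that same urea nitrogen, and C7 is the terminal alkene carbon. The fluorophenoxy group sits on the pyrimidine carbon between the two ring nitrogens. The far side of the urea holds the fused bicyclic amine with its fluorophenyl group. The product has a new ring of five atoms, fused to the pyrimidine. In the product C7 is a methylene carrying the open valence, and C3 is a stereocentre.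

Open questions for later me: how near are C3 and C6 in the transition structure, and how much has C7-C3 stretched there? In the calculation there is a C3-C6 distance of 2.22 Å at the saddle, beside C7-C3 of length 1.35 Å at the saddle point. Set beside these stands a C7-C3 distance of 1.32 Å at the reactant end. For the finished bonds the computed structure shows C3-C6 of length 1.52 Å at the end of the path and a C7-C3 distance of 1.48 Å at the product end.

How high is the climb, and what is the energy balance? For the energies, gas-phase electronic energy is meant, counted from the starting minimum. Behind energies and structures stands OrbMol v2, which is a neural network potential. For this step the calculation finds a barrier that comes to 6.7 kcal/mol. The balance of the whole step is a reaction energy of -26.8 kcal/mol between the path's two minima. A single initial conformer stands behind the barrier. The potential was built to copy ωB97M-V in def2-TZVPD.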